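`[CH2:3]=[N+:5]=[N-:9].CC(C)(C)/[CH:2]=[CH:4]/[N+](=O)[O-]>>CC(C)(C)[C@@H:2]1[N:9]=[N:5][CH2:3][C@H:4]1[N+](=O)[O-]`

`[CH2:3]=[N+:5]=[N-:9].CO/[CH:2]=[CH:4]/[N+](=O)[O-]>>CO[C@@H:2]1[N:9]=[N:5][CH2:3][C@H:4]1[N+](=O)[O-]`

The two reactions shown share their class: either one, taken from left to right as drawn, is a 1,3-dipolar cycloaddition of a diazo compound to an alkene.

Common to the tert-butyl member and the methoxy member are diazomethane, with its chain of C3, N5 and N9, and a nitro group on the alkene carbon C4. The left-hand side of each reaction holds two separate molecules: diazomethane and a disubstituted alkene with its double bond C4-C2. The right-hand side holds one molecule, a five-membered ring of C2, N9, N5, C3 and C4, with the nitro group on C4. In both reactions the right-hand side has two bonds that the left-hand side lacks: C3-C4 forms, joining the methylene end of the diazo unit to the nitro-bearing carbon, and N9-C2 forms, joining the terminal nitrogen to the second alkene carbon. C3-N5 drops to a single bond, and C4-C2 drops to a single bond. The formal charges on N5 and N9 are gone. The one group changed is the substituent on C2: tert-butyl, joined through its central carbon, in the tert-butyl member, and methoxy, joined through its oxygen, in the methoxy member. On the left-hand side this group sits directly on C2, an atom whose bonds change. On the right-hand side it sits on that same atom, now a ring carbon bonded to N9 and C4.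

The structures of reactants and products were optimised once, in the gas phase, and both media use them; lower means further towards the negative; at 1.0 kcal/mol or less apart, two reaction energies are too close to call; a reaction energy is, for both members, the difference between the separate, relaxed molecules of the two sides, left-hand side subtracted from right-hand side; what is compared throughout is the electronic reaction energy at B3LYP-D3(BJ)/def2-SVP.

In the gas phase the reaction energy of the tert-butyl member is -35.1 kcal/mol and that of the methoxy member -28.1 kcal/mol: a difference of 7.0 kcal/mol, and the tert-butyl member lies lower.

In a conductor-like polarizable continuum model of acetonitrile the tert-butyl member shows a reaction energy of -35.6 kcal/mol, the methoxy member one of -27.1 kcal/mol, so that the tert-butyl member lies 8.5 kcal/mol lower.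

The methoxy member's reaction energy less the tert-butyl member's equals the energy of an exchange on paper, in which the methoxy member's reaction runs forwards and the tert-butyl member's backwards.

The step from the gas phase to the conductor-like model of acetonitrile changes the reaction energy of the tert-butyl member by -0.5 kcal/mol and that of the methoxy member by +1.0 kcal/mol; that takes the difference from +7.0 kcal/mol to +8.5 kcal/mol: a change of 1.5 kcal/mol.

For this class the count runs over 132 pairs, which draw on 150 reactions: signs aside, the median is 1.6 kcal/mol for a reaction energy's shift and 0.6 kcal/mol for a difference's change, and 1.3 kcal/mol bounds the change in eight pairs out of ten; for the 92 pairs that can be ranked in the gas phase, the ranking in the conductor-like model of acetonitrile is the same in 84, reversed in none and too close to call in 8; this pair was itself counted.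

Given a further pair from this class, estimate the difference in the conductor-like model of acetonitrile by the one in the gas phase; eight times out of ten the two lie within 1.3 kcal/mol; the ranking is kept in 84 of 92 ranked pairs; one reaction energy alone shifts by 1.6 kcal/mol in the median, at least double the 0.6 kcal/mol of a difference; the counts compare one setting with the other and give no verdict on the continuum model.

This pair: a change of 1.5 kcal/mol in the difference, outside the 1.3 kcal/mol that covers eight pairs in ten; the tert-butyl member stays the lower member, in the gas phase and in the conductor-like model of acetonitrile.

How often such an estimate holds was counted on some computed cases of the class; for further cases it may hold less often.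

B3LYP-D3(BJ)/def2-SVP puts the gas-phase reaction energies too high: on the same geometries ωB97M-V/def2-TZVP gives -39.9 kcal/mol for the tert-butyl member and -35.1 kcal/mol for the methoxy member.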